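`CS[C:5](=[S:1])[O:3][CH2:4][CH2:7]CC#N>>CS[C:5]([SH:1])=[O:3].N#CC[CH:7]=[CH2:4]`

`COC[CH2:7][CH2:4][O:3][C:5](SC)=[S:1]>>COC[CH:7]=[CH2:4].CS[C:5](=[O:3])[SH:1]`

One class holds both reactions shown: taken from left to right as drawn, either one is a Chugaev elimination.

The cyanomethyl member and the methoxymethyl member share one reacting chain on the left-hand side, each in a single molecule: C5 bears a methylsulfanyl group and a double bond to S1, O3 links C5 to the methylene carbon C4, and C4 is bonded to C7, which carries H7. Each right-hand side holds two molecules. One is the same sulfur compound in both reactions, in which C5 bears the methylsulfanyl group, O3 and S1, and S1 bears the former H7. The other is an alkene built on C4 and C7. The right-hand side has a new H7-S1 bond, C7-C4 rises to a double bond, and O3-C5 rises to a double bond. The H7-C7 and C4-O3 bonds are gone, and C5-S1 drops to a single bond. One group is changed: C7 carries a cyanomethyl group in the cyanomethyl member and a methoxymethyl group in the methoxymethyl member. C7 is an atom whose bonds change, so the group sits on such an atom on both sides, and on the right-hand side C7 is an alkene carbon. The methylene carbon of the group is bonded directly to C7, and the cyano or methoxy end stands one atom away from C7.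

The reaction energies compared come from the single level B3LYP-D3(BJ)/def2-SVP, for the gas phase; one definition serves both members: right-hand side less left-hand side, taken between the separate, relaxed molecules of the two sides; structures are not part of the comparison: reactants and products are those of B3LYP-D3(BJ)/def2-SVP, and so are the harmonic frequencies; which member has the lower, that is the more negative, reaction energy is said only for differences above 1.0 kcal/mol; the conditions behind a free energy are an ideal gas at 1 atm for each molecule, and 298.15 K; two product molecules have more free motion than the one reactant had, and only the free energy counts that gain of entropy. In electronic energy, 16.0 kcal/mol is computed as the reaction energy of the cyanomethyl member, 17.5 kcal/mol as that of the methoxymethyl member, so that the cyanomethyl member lies 1.5 kcal/mol lower. The cyanomethyl member's reaction energy in free energy amounts to -2.4 kcal/mol, the methoxymethyl member's to -0.8 kcal/mol: a difference of 1.6 kcal/mol, and the cyanomethyl member lies lower. The difference, the methoxymethyl member's reaction energy less the cyanomethyl member's, is itself a reaction energy: that of a formal exchange, the methoxymethyl member's reaction run forwards and the cyanomethyl member's run backwards. The shifts from electronic energy to free energy are -18.4 kcal/mol (the cyanomethyl member) and -18.3 kcal/mol (the methoxymethyl member); that takes the difference from +1.5 kcal/mol to +1.6 kcal/mol: a change of 0.1 kcal/mol. Within the class (124 counted pairs from 141 reactions), this change of the kind of energy shifts a reaction energy by 18.4 kcal/mol and the difference within a pair by 0.6 kcal/mol, median sizes; in eight pairs out of ten the difference changes by at most 1.0 kcal/mol; a lower member can be named in electronic energy in 96 pairs: in free energy the same member is lower in 85, the other in none, and the call is too close in 11; this pair is one of the pairs counted for the class. Looking ahead to the next pair of this class, the difference in electronic energy serves as the estimate in free energy, to within 1.0 kcal/mol eight times out of ten; the lower member stays the lower in 85 of 96 pairs that can be ranked; one reaction energy alone shifts by 18.4 kcal/mol in the median, at least double the 0.6 kcal/mol of a difference; the counts compare one setting with the other and give no verdict on the harmonic treatment. The rule, applied to this pair, misses by 0.1 kcal/mol, within the 1.0 kcal/mol allowed; the cyanomethyl member stays the lower member, in electronic energy and in free energy.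

How often such an estimate holds was counted on some computed cases of the class; for further cases it may hold less often.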